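Let us put on the board what the forecaster could see: the drawn structures, the list of bonds that change, and the questions asked. It had no geometry of the saddle point and no energy. The reaction is `[CH:3]#[CH:4].C[CH2:2][CH2:8]N>>[CH2:4]=[CH2:3].C/[CH:2]=[CH:8]\N`. One reactant is `C#C`, the other `CCCN`, and the products are `C=C` and `C/C=C\N`.

We read the bookkeeping off the drawing. C8-H8 breaks and C2-H2 breaks on the amine. C4-H8 forms and C3-H2 forms on the two-carbon partner. C8-C2 rises to a double bond, and C4-C3 drops to a double bond. C8 carries the amino group and C2 carries the methyl group. The reacting atoms C2, C8, H8, C4, C3 and H2 make a ring of six at the transition state.

Now the forecast. The forecaster reasoned that the step should release energy. It thought that a ring in which two bonds to hydrogen break while two others form would be costly in itself. The forecaster argued that the amino group should weaken C8-H8 and that this would take something off the cost. The forecaster concluded that the barrier would still be high. For H8, it pictured the hydrogen sitting close to the middle between C8 and C4, so that both contacts should be stretched. The forecaster held that the energy release and the intrinsic cost would balance, so that the transition state should be neither early nor late.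

We turn to the geometry. At the saddle point we find lengths of 1.32 Å for C4-H8 and 1.61 Å for C3-H2 and 1.40 Å for C8-H8 and 1.23 Å for C2-H2 at the transition state. Within the pair of new bonds, C4-H8 at the transition state, 1.32 Å, is shorter than C3-H2, 1.61 Å. Within the pair of old bonds, C8-H8 at the transition state, 1.40 Å, is longer than C2-H2, 1.23 Å.

How far has each bond come? A word on terms: by bond order is meant the Wiberg bond order in the IAO basis, by charge the IAO charge, at B3LYP-D3(BJ)/def2-SVP on the data set's geometries. On the H8 side, C4-H8 has made 53% of its change in bond order at the transition state, and C8-H8 has made 54% of its change in bond order. On the H2 side, C3-H2 has made 30% of its change in bond order, and C2-H2 has made 32% of its change in bond order. Comparing the two new bonds, C4-H8 is further along than C3-H2 at the transition state. Comparing the two old bonds, at the transition state, C2-H2 is less advanced than C8-H8. Over the whole ring, on average the four forming and breaking bonds stand at 42% of their change in bond order at the transition state, and the calculation gives a synchronicity of 0.82 at the transition state. The carbon backbone shows C8-C2 with a bond order of 1.19 at the transition state and C4-C3 with a bond order of 2.38.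

What do the charges on the two hydrogens look like? The calculation gives 0.11 e on H8 and 0.13 e on H2.

Now we need energies, and a convention goes on the board: unless something else is named, an energy here is an electronic energy at B3LYP-D3/TZVP in the gas phase, and a barrier is counted from the separate reactants, each as the data set optimised it on its own. The energies are the RGD1 data set's own, at B3LYP-D3/TZVP; the set assigned the saddle point to this reaction with a trained classifier and reports no path followed from it at a DFT level; bond orders and charges are ours, at B3LYP-D3(BJ)/def2-SVP on the data set's geometries. For the forward direction the calculation gives a barrier of 41.7 kcal/mol in electronic energy at B3LYP-D3/TZVP in the gas phase (above the separate reactants, each as the data set optimised it on its own). Between the two sides it gives a reaction energy of -21.3 kcal/mol in electronic energy at B3LYP-D3/TZVP in the gas phase (between the molecules of the two sides, each as the data set optimised it on its own). For the way back it gives a reverse barrier of 63.0 kcal/mol in electronic energy at B3LYP-D3/TZVP in the gas phase (above the separate products, each as the data set optimised it on its own).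

We go through the guesses one at a time. On the height: the blind forecast of 48.0 kcal/mol for the barrier in electronic energy at B3LYP-D3/TZVP in the gas phase (above the separate reactants, each as the data set optimised it on its own) came out 6.3 kcal/mol too high. On the new bond to H8: the blind forecast of 1.45 Å for C4-H8 at the transition state came out 0.13 Å too long, which counts as a hit. On the old bond to H8: the forecast of 1.35 Å for C8-H8 came out 0.05 Å too short, which counts as a hit. On where the saddle point stands: the blind forecast that the transition state would be central holds: the saddle point is central.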